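`C[S-:1].C[CH:8](C)[S+:3](C)C`

Two bonds carry this reaction. S1-C8 forms, and C8-S3 breaks. Everything else in the two molecules stays bonded as it was drawn.

The partners are simple to read. The thiolate `C[S-:1]` has a methyl group on S1, and S1 carries the negative formal charge. The sulfonium salt `C[CH:8](C)[S+:3](C)C` has three carbon groups on S3: two methyl groups and an isopropyl group, whose middle carbon is C8. S3 carries the positive formal charge. C8 itself holds two methyl groups, one hydrogen and S3. In the products, C8 holds S1 in place of S3, which gives the thioether `C[S:1][CH:8](C)C`, and S3 leaves with its two methyl groups as `C[S:3]C`. Both products are neutral, so the two formal charges cancel as the sulfur atoms change places on C8. As a whole the reaction is `C[S-:1].C[CH:8](C)[S+:3](C)C>>C[S:1][CH:8](C)C.C[S:3]C`.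

That leaves several questions for anyone planning to use such a substitution at a secondary carbon. Does the swap at C8 happen in a single event, or does something sit in between? Where on the way does the top of the hill lie? How high is it? And where do the two sulfur atoms stand relative to C8 at chosen places on the way?

Two conventions come before any figures. On the energies, barriers are counted from the complex of the two partners; the geometries were optimised in that medium too; unless something else is named they are given in electronic energy, in a conductor-like polarizable continuum model of acetonitrile, at B3LYP-D3(BJ)/ma-def2-SVP (with p functions on hydrogen). On the bonds, by bond order is meant the Wiberg bond order in the IAO basis.

As to the shape of the route, the path runs in one stage.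

Now walk it from the reactant end, watching C8 and its two sulfur neighbours. The thing to look at on the way up is how long each sulfur-carbon contact is and what the energy has come to. In the calculation, 24% into the stretch of the path in which the bonds change, the electronic energy at B3LYP-D3(BJ)/ma-def2-SVP (with p functions on hydrogen) in a conductor-like polarizable continuum model of acetonitrile stands at 15.8 kcal/mol above the complex of the two partners; S1-C8 is 2.96 Å long (bond order 0.16), C8-S3 is 2.25 Å long (0.62).

The next thing to find is the top. According to the computed path, the transition state lies at 38% of the stretch of the path in which the bonds change. As for its character, judged by how far the bond changes have come, the transition state is central.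

How do the two bond changes spread over the route? For the contact to the incoming sulfur, S1-C8 reaches half of its change at 52% of the stretch of the path in which the bonds change. For the contact to the departing sulfur, C8-S3 reaches half of its change at 36% of that stretch.

Beyond the top, the same two distances are worth a second look, this time on the product side, where S3 is on its way out with its two methyl groups and S1 is settling onto C8. There, 75% into the stretch of the path in which the bonds change, the electronic energy at B3LYP-D3(BJ)/ma-def2-SVP (with p functions on hydrogen) in a conductor-like polarizable continuum model of acetonitrile stands at 5.8 kcal/mol above the complex of the two partners; S1-C8 is 2.40 Å long (bond order 0.74), C8-S3 is 2.81 Å long (0.07).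

What remains is the height of the hill, the figure a practical chemist asks for. Along the path just followed, the top corresponds to a 17.4 kcal/mol barrier in electronic energy above the complex of the two partners at B3LYP-D3(BJ)/ma-def2-SVP (with p functions on hydrogen) in a conductor-like polarizable continuum model of acetonitrile. A second treatment of the energy on the same geometries yields a 23.9 kcal/mol barrier in electronic energy above the complex of the two partners at ωB97M-V/def2-TZVP//B3LYP-D3(BJ)/ma-def2-SVP (with p functions on hydrogen) in a conductor-like polarizable continuum model of acetonitrile.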